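`COC(OC)[C:6]1=[CH:8][CH2:4]N(C)[CH2:7]1`

A nitrogen bearing a methyl group stands next to both reacting carbons, C4 and C7, in `COC(OC)[C:6]1=[CH:8][CH2:4]N(C)[CH2:7]1`; the dimethoxymethyl group sits on C6, the ring neighbour of C7, and C8, the ring neighbour of C4, carries a single hydrogen. The product side holds `COC(OC)[c:6]1[cH:8][cH:4]n(C)[cH:7]1` and `[H][H]`. The step drawn here, read from left to right, is a loss of dihydrogen from a five-membered ring (a 1,4-elimination across the ring). The reactant is a dihydropyrrole with one ring double bond, between C6 and C8, and with two hydrogens drawn on each of C4 and C7. H4 on C4 and H7 on C7 are the hydrogens that react. The ring product is a pyrrole with the methyl group on nitrogen and the dimethoxymethyl group on C6; the other product is dihydrogen, made up of H4 and H7. Each molecule is neutral as drawn. One bond is new on the product side, H4-H7. Two bonds are gone, H4-C4 and C7-H7, and C4 and C7 each bear one hydrogen in the pyrrole. In a Kekulé drawing of the pyrrole, C4-C8 rises to a double bond and C6-C7 rises to a double bond, while C8-C6 drops to a single bond. A reaction energy here is the product side's energy less the reactant side's, taken between the separate, relaxed molecules of the two sides; energies, geometries and harmonic frequencies alike come from B3LYP-D3(BJ)/def2-SVP, gas phase; throughout this class one molecule becomes two. A correction of -7.6 kcal/mol leads from this step's reaction energy of 3.4 kcal/mol in electronic energy to -4.2 kcal/mol with zero-point energy. Zero-point energy is what vibrations hold even at absolute zero; where one molecule splits, some of its vibrations turn into translation and rotation of the two parts, which takes from the product side's zero-point energy. Taking every class together, over 8,144 computed steps in which one molecule becomes two, none larger than 24 non-hydrogen atoms, the correction has a median of -3.8 kcal/mol, and four in five lie between -5.0 kcal/mol and -2.4 kcal/mol; for a step whose class is not counted, that gives: electronic reaction energy less 3.8 kcal/mol, margin 1.4 kcal/mol. -7.7 kcal/mol is the median correction of 210 counted steps of this one class; four in five of them lie from -8.9 kcal/mol to -7.6 kcal/mol; the step told here stands at the upper end of that range. Knowing the class sharpens the estimate: take 7.7 kcal/mol off the electronic reaction energy of a further step to reach the one with zero-point energy, margin 1.2 kcal/mol (how far that range reaches from its median); the margins told here describe the correction's spread, not the reaction energy's accuracy. On this step, by the count of molecules alone, 3.4 kcal/mol less 3.8 kcal/mol gives -0.4 kcal/mol, 3.8 kcal/mol from the computed -4.2 kcal/mol: outside the count's margin of 1.4 kcal/mol. Worked with the class's median, 3.4 kcal/mol less 7.7 kcal/mol comes to -4.3 kcal/mol, 0.1 kcal/mol from the computed -4.2 kcal/mol, inside the class's margin of 1.2 kcal/mol; on this step the class's rule is the closer of the two.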